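`FC(F)(F)O/[CH:1]=[CH:3]/[CH2:7][SiH3:4]>>FC(F)(F)O[C@H:1]([CH:3]=[CH2:7])[SiH3:4]`

`FC(F)(F)c1ccc(/[CH:1]=[CH:3]/[CH2:7][SiH3:4])cc1>>FC(F)(F)c1ccc([C@@H:1]([CH:3]=[CH2:7])[SiH3:4])cc1`

The two reactions drawn here belong to one class: read from left to right, each is a 1,3-silyl shift of an allylsilane.

The single change between the two structures is the group on C1, an atom that gains a bond in the reaction. The trifluoromethoxy member carries a trifluoromethoxy group there, attached through its oxygen atom. The 4-(trifluoromethyl)phenyl member carries a benzene ring there, attached through a ring carbon, with a trifluoromethyl group at the para position of that ring. Apart from this group, the two reactants are drawn alike. Each has a chain of three carbon atoms, C1, C3 and C7, with a double bond between C1 and C3. C1 and C3 each bear one hydrogen atom, and C7 is a methylene carbon that bears the silyl group through Si4. In both reactions the Si4-C7 bond breaks and the Si4-C1 bond forms, moving the silyl group from one end of the chain to the other. The C3-C1 bond drops to a single bond, and the C7-C3 bond rises to a double bond. In each product, C3 and C7 form a terminal vinyl group on C1. C1 then bears four different substituents: this vinyl group, the silyl group, one hydrogen atom and the group that distinguishes the member.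

Electronic energy and the gas phase hold for every barrier here; either member's barrier starts from the reactant at its lowest located minimum; a gap is called only where it is larger than 1.0 kcal/mol; both levels are asked on one set of geometries, optimised at B3LYP-D3(BJ)/def2-SVP.

At M06-2X/def2-TZVP one finds a barrier of 50.8 kcal/mol for the trifluoromethoxy member and of 44.8 kcal/mol for the 4-(trifluoromethyl)phenyl member: the 4-(trifluoromethyl)phenyl member has the lower one, by 6.0 kcal/mol.

At ωB97M-V/def2-TZVP the calculation gives 52.1 kcal/mol for the trifluoromethoxy member and 46.8 kcal/mol for the 4-(trifluoromethyl)phenyl member: the 4-(trifluoromethyl)phenyl member has the lower one, by 5.3 kcal/mol.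

The barriers move by +1.3 kcal/mol for the trifluoromethoxy member and by +2.0 kcal/mol for the 4-(trifluoromethyl)phenyl member between M06-2X/def2-TZVP and ωB97M-V/def2-TZVP: the gap (the 4-(trifluoromethyl)phenyl member's barrier less the trifluoromethoxy member's) goes from -6.0 kcal/mol to -5.3 kcal/mol and so moves by 0.7 kcal/mol.

Across 245 counted pairs of 186 reactions in this class, the median size of a barrier's move is 1.4 kcal/mol, that of a gap's move 0.2 kcal/mol; 0.6 kcal/mol or less holds for eight of ten gaps; counted over the 153 pairs whose gap is called at M06-2X/def2-TZVP: the same order at ωB97M-V/def2-TZVP in 140, the other order in none, too close to call in 13; this pair is one of those counted.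

If a further pair of this class is in question, take the gap at M06-2X/def2-TZVP as the estimate of the gap at ωB97M-V/def2-TZVP, usually to within 0.6 kcal/mol; a barrier by itself moves by 1.4 kcal/mol in the median, at least twice as far as a gap (0.2 kcal/mol); what is counted is how the change of level carries through a pair, not the error of either level.

For this pair the gap's move is 0.7 kcal/mol: beyond the 0.6 kcal/mol of eight in ten; and the order stands: the lower barrier is the 4-(trifluoromethyl)phenyl member's at M06-2X/def2-TZVP and at ωB97M-V/def2-TZVP.

How often such an estimate holds was counted on some computed cases of the class; for further cases it may hold less often.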